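Exam question: take the step `CC(C)O/[C:2](=[C:10](\C)[CH-:9][N+:5]#[C:8]C)[CH3:3]>>CC(C)O[C:2](/[C:10](C)=[CH:9]\[N:5]=[CH:8]\C)=[CH2:3]` from its drawn structures to its barrier and its reaction energy.

As H3 passes from C3 to C8, where between reactant and product does the saddle point lie?

The step drawn here, read from left to right, is a [1,6] shift of hydrogen from a methyl group, cis to the dipole on the far carbon of the vinyl group, to the nitrile carbon of a C-vinyl nitrile ylide, giving a 2-azatriene.

In the reactant `C[C:8]#[N+:5][CH-:9]/[C:10](C)=[C:2](\[CH3:3])OC(C)C`, C2 bears an isopropoxy group and is joined to the methyl carbon C3 and, by a double bond, to C10. C10 bears a methyl group and is bonded to C9, the carbon with the formal negative charge. C9 is joined to N5, which carries the formal positive charge and a triple bond to C8, and C8 bears a methyl group. In the product `[CH2:3]=[C:2](OC(C)C)/[C:10](C)=[CH:9]\[N:5]=[CH:8]\C` both formal charges are gone and the triple bond at N5 has become a double bond. H3-C3 breaks and H3-C8 forms. C3-C2 rises to a double bond, C2-C10 drops to a single bond, and C10-C9 rises to a double bond.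

How far has each of the two bonds to H3 come at the transition state, and what has happened along the chain between C3 and C8? In what comes next, by bond order is meant the Wiberg bond order in the IAO basis, by charge the IAO charge, at B3LYP-D3(BJ)/def2-SVP.

The hydrogen starts with H3-C3 at 1.11 Å at the reactant end of the path and arrives with H3-C8 at 1.11 Å at the product end of the path. The optimised structure of the saddle point has 1.46 Å for H3-C8 and 1.30 Å for H3-C3 at the transition state. Its bond orders to the hydrogen are a bond order of 0.38 for H3-C8 and a bond order of 0.55 for H3-C3. Which of the two has come further in these terms? H3-C8 has made 40% of its change in bond order, and H3-C3 has made 41% of its change in bond order. H3-C3 and H3-C8 are about equally far along at the transition state.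

And the chain? The same structure carries a bond order of 1.23 for C3-C2 at the transition state, a bond order of 1.44 for C2-C10 and a bond order of 1.29 for C10-C9. Next along the chain comes a bond order of 1.41 for N5-C9.

Do these changes come in one stage or in several along the path? Along the path the bonds change in one stage. Where, then, does the saddle point lie? The saddle point is central.

Does the charge on the travelling hydrogen change on the way? The calculation has H3 with a charge of 0.13 e at the reactant end of the path and H3 with a charge of 0.13 e at the transition state. For the carbon that gives it up, the two points carry C3 with a charge of -0.40 e at the reactant end of the path and C3 with a charge of -0.39 e at the transition state. The carbon that receives it appears as C8 with a charge of -0.05 e at the reactant end of the path and C8 with a charge of 0.02 e at the transition state.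

What motion carries the system across the saddle point? The optimised structure has a single imaginary frequency of 1003i cm-1. Of the stretching of the two forming and breaking bonds in the imaginary mode, H3-C8 makes up 53%, and of the stretching of the two forming and breaking bonds in the imaginary mode, H3-C3 makes up 47%.

How high is the climb, and where does the step end? Unless the sentence names something else, read every energy as electronic energy at ωB97X-D/def2-TZVP on geometries from B3LYP-D3(BJ)/def2-SVP in the gas phase and every barrier as measured from the minimum at the reactant end of the path. For this saddle point the calculation gives a barrier of 11.5 kcal/mol at ωB97X-D/def2-TZVP//B3LYP-D3(BJ)/def2-SVP in the gas phase, in electronic energy, above the minimum at the reactant end of the path. The step closes with a -25.3 kcal/mol reaction energy at ωB97X-D/def2-TZVP//B3LYP-D3(BJ)/def2-SVP in the gas phase, in electronic energy, between the minima at the two ends of the path.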